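What could the forecaster see? It had two drawn structures, the list of bonds that change, the level, the medium and the question. What could it not see? Any number of the calculation. Stand where it stood and read the drawing with it.

Here is the step: `C[C:1](=O)[O:7]/[CH:9]=[CH:3]\[CH:2]=[N:8]\c1ccc(Br)cc1>>C[C:1](=O)[N:8](c1ccc(Br)cc1)/[CH:2]=[CH:3]\[CH:9]=[O:7]`.

The step drawn here, read from left to right, is a 1,5-shift of an acyl group from oxygen to nitrogen.

Follow the atoms along the left side. C1 is the carbonyl carbon of the acetyl group, and it is bonded to O7. O7 is bonded to C9, C9 is double-bonded to C3, C3 is bonded to C2, and C2 is double-bonded to N8, which carries the bromophenyl ring. Now look at the right side. C1 sits on N8, and O7 is the carbonyl oxygen on C9. So N8-C1 forms and O7-C1 breaks. Along the chain, C2-C3 rises to a double bond and C9-O7 rises to a double bond. N8-C2 drops to a single bond and C3-C9 drops to a single bond.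

What did the forecaster make of this? The forecaster reasoned that the bromophenyl ring drew electron density away from the imine nitrogen. It judged that nitrogen a weak nucleophile. The forecaster argued that the acetyl carbon was electrophilic. It also reasoned that O7 was a good leaving group, since its enolate character was dispersed into the chain. What should the transition state look like, then? The forecaster pictured both partial bonds at C1 stretched and not far from symmetric. The forecaster expected the forming bond to be a little longer than the breaking one because the nitrogen was the weaker partner. The forecaster expected a central transition state. And the height of the climb? The forecaster concluded that a shift to a poorly nucleophilic nitrogen would not be fast.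

Now turn to the calculation. The saddle point carries a single imaginary frequency of 333i cm-1. N8-C1 makes up 65% of the stretching of the two forming and breaking bonds in the imaginary mode, and O7-C1 makes up 35% of the stretching of the two forming and breaking bonds in the imaginary mode.

How long are the two partial bonds? The new bond settles at an N8-C1 distance of 1.45 Å at the product end of the path, and the optimised structure has an N8-C1 distance of 1.84 Å at the transition state. The forecast of 1.90 Å for N8-C1 came out 0.06 Å too long, which counts as a hit.

Take the other bond next. It opens with an O7-C1 distance of 1.39 Å at the reactant end of the path and comes to an O7-C1 distance of 1.61 Å at the transition state. The forecast of 1.75 Å for O7-C1 came out 0.14 Å too long, which counts as a hit.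

You can also ask how much bonding remains at each site. For that, the bond orders are of Wiberg's kind, in the IAO basis and the charges are IAO charges, at B3LYP-D3(BJ)/def2-SVP. The calculation assigns a bond order of 0.47 for N8-C1 at the transition state and a bond order of 0.61 for O7-C1. Along the chain you find a bond order of 1.27 for C2-C3 and a bond order of 1.31 for C9-O7. Beside them stand a bond order of 1.58 for N8-C2 and a bond order of 1.50 for C3-C9.

How far have the two bonds come? N8-C1 stands at 47% of its change in bond order, and O7-C1 stands at 37% of its change in bond order. On average the two forming and breaking bonds stand at 42% of their change in bond order. The blind forecast that the transition state would be central holds: the saddle point is central.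

What about the charges on the three atoms at the centre of the shift? Set -0.27 e on N8 at the reactant end of the path beside -0.18 e on N8 at the transition state. Set -0.32 e on O7 at the reactant end of the path beside -0.35 e on O7 at the transition state. Set 0.54 e on C1 at the reactant end of the path beside 0.51 e on C1 at the transition state.

That leaves the energies. What follows is free energy (harmonic, 1 M) at ωB97X-D/def2-SVP on geometries from B3LYP-D3(BJ)/def2-SVP in the gas phase wherever nothing else is named, with each barrier counted from the reactant at its lowest located minimum. For the two ends of the step, the calculation assigns a reaction energy in free energy (harmonic, 1 M) between the separate, relaxed molecules of the two sides at ωB97X-D/def2-SVP//B3LYP-D3(BJ)/def2-SVP in the gas phase that comes to -2.1 kcal/mol.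

Does a polar continuum touch the climb? Going from the gas phase to the SMD (solvation model based on density) continuum model of acetonitrile at B3LYP-D3(BJ)/def2-SVP, in electronic energy, moves the barrier, counted from the reactant at its lowest located minimum, by 0.7 kcal/mol, which counts as about the same. And a continuum of toluene? Going from the gas phase to the SMD (solvation model based on density) continuum model of toluene at B3LYP-D3(BJ)/def2-SVP, in electronic energy, moves the barrier, counted from the reactant at its lowest located minimum, by 0.7 kcal/mol, which counts as about the same.

So how high is the barrier? Keeping the structures of the saddle point and of the minima on both sides as B3LYP-D3(BJ)/def2-SVP gave them, the barrier in free energy (harmonic, 1 M) above the reactant at its lowest located minimum in the gas phase is 15.5 kcal/mol at B3LYP-D3(BJ)/def2-SVP, 19.0 kcal/mol at M06-2X/6-31G(d), 20.0 kcal/mol at M06-2X/def2-TZVP, 14.8 kcal/mol at PBE0-D3(BJ)/def2-SVP and 16.3 kcal/mol at ωB97X-D/def2-SVP. The blind forecast of 26.0 kcal/mol for the barrier in free energy (harmonic, 1 M) above the reactant at its lowest located minimum at ωB97X-D/def2-SVP//B3LYP-D3(BJ)/def2-SVP in the gas phase came out 9.7 kcal/mol too high.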